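The tert-butyl member: `[CH:2]#[CH:6].CC(C)(C)[S:9][OH:8]>>CC(C)(C)[S@:9]([CH:6]=[CH2:2])=[O:8]`. The 3-pyridyl member: `[CH:2]#[CH:6].c1cncc([S:9][OH:8])c1>>c1cncc([S@:9]([CH:6]=[CH2:2])=[O:8])c1`. The pair shown is made of two reactions of a single class: each time, from left to right as drawn, a syn addition of a sulfenic acid to an alkyne over five centres, giving the vinyl sulfoxide.

The single change between the two structures is the group on S9: a tert-butyl group in the tert-butyl member, a 3-pyridyl group in the 3-pyridyl member. On both sides of each reaction this group stands on S9, directly on an atom whose bonds change. In the tert-butyl member, S9 carries a quaternary carbon bearing three methyl groups. In the 3-pyridyl member, S9 carries a carbon of the pyridine ring, with one ring carbon between it and the ring nitrogen. The left-hand side of each reaction holds two molecules: ethyne, with C2 and C6 joined by a triple bond, and the sulfenic acid, in which S9 bears O8 and O8 bears H8. The right-hand side holds one molecule, the vinyl sulfoxide, in which C2 is a methylene end and C6 stands on S9. Two bonds are new, C2-H8 and C6-S9, and one is gone, O8-H8. C2-C6, a triple bond on the left-hand side, is a double bond on the right-hand side. The sulfur-oxygen bond, drawn single on the left-hand side, is drawn double on the right-hand side.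

Reaction energies are ranked with their signs, the more negative being the lower, and not ranked at 1.0 kcal/mol or less apart; either member's reaction energy is a difference between the separate, relaxed molecules of the two sides: right-hand side less left-hand side; what is compared throughout is the electronic reaction energy in the gas phase; the same structures, those optimised at B3LYP-D3(BJ)/def2-SVP, are used at both levels. The tert-butyl member's reaction energy at M06-2X/def2-TZVP amounts to -30.4 kcal/mol, the 3-pyridyl member's to -27.7 kcal/mol: a difference of 2.7 kcal/mol, and the tert-butyl member lies lower. The tert-butyl member has a reaction energy of -32.5 kcal/mol at ωB97M-V/def2-TZVP, the 3-pyridyl member one of -30.6 kcal/mol: a difference of 1.9 kcal/mol, and the tert-butyl member lies lower. Run the 3-pyridyl member's reaction forwards and the tert-butyl member's backwards, on paper: the energy of that exchange is the 3-pyridyl member's reaction energy less the tert-butyl member's. As the level changes, the tert-butyl member's reaction energy shifts by -2.1 kcal/mol, the 3-pyridyl member's by -2.9 kcal/mol: the difference goes from +2.7 kcal/mol to +1.9 kcal/mol, a change of 0.8 kcal/mol. For 279 counted pairs from 200 reactions of the class, a pair's difference changes by a median of 0.2 kcal/mol, against 2.9 kcal/mol for a reaction energy alone, both as sizes; in eight pairs out of ten the change is 0.7 kcal/mol or less; 184 pairs can be ranked at M06-2X/def2-TZVP, and at ωB97M-V/def2-TZVP the ranking is unchanged in 170, reversed in none and lost, as too close, in 14; the pairs counted for the class include this pair. Given a further pair from this class, carry the difference at M06-2X/def2-TZVP over unchanged; eight times out of ten the difference at ωB97M-V/def2-TZVP lies within 0.7 kcal/mol of that; the lower member stays the lower in 170 of 184 pairs that can be ranked; for a single reaction energy the median shift is 2.9 kcal/mol: at least twice a difference's 0.2 kcal/mol; the accuracy of either level is not what these counts test. This pair: a change of 0.8 kcal/mol in the difference, outside the 0.7 kcal/mol that covers eight pairs in ten; the ranking is the same both times: the tert-butyl member lies lower at M06-2X/def2-TZVP and at ωB97M-V/def2-TZVP.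

How often such an estimate holds was counted on some computed cases of the class; for further cases it may hold less often.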